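`CC(=O)[C@@H:4]1[NH:1][CH2:3]1`

Notes to self on the acetyl aziridine rearrangement. Bond bookkeeping comes before anything else: C3-H4 forms, C4-H4 breaks, and C4-C3 breaks. The whole step is `CC(=O)[C@@H:4]1[NH:1][CH2:3]1>>CC([O-])=[C+:4][NH:1][CH3:3]`.

Reading the reactant `CC(=O)[C@@H:4]1[NH:1][CH2:3]1`: a ring of three atoms, N1, C3 and C4. C4 carries H4 and the acetyl group, C3 is a methylene, N1 has its own hydrogen. In the product `CC([O-])=[C+:4][NH:1][CH3:3]` the ring is gone. C3 has picked up H4 and is now a methyl group on N1, and N1 still holds C4. C4 is drawn with a positive charge and a double bond to the former carbonyl carbon, whose oxygen is drawn with a negative charge. So the hydrogen moves from one carbon to its neighbour while the bond between those two carbons opens. At the saddle point the reacting atoms H4, C3 and C4 form a ring of three atoms.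

The saddle point and the minima on both sides were optimised at B3LYP-D3(BJ)/def2-SVP; every other level is a single point on those geometries. Questions to keep open while reading on. How high is the barrier for this step? How much does that value move when the level changes? What does the dispersion term do to it? Where does the product end lie relative to the reactant end?

Convention for these notes: energies are given in electronic energy at B3LYP-D3(BJ)/def2-SVP in the gas phase, unless something else is named, and a barrier is counted from the minimum at the reactant end of the path.

Barriers to start with. The calculation finds that with the saddle point and the minima on both sides kept as optimised at B3LYP-D3(BJ)/def2-SVP, the barrier in electronic energy above the minimum at the reactant end of the path in the gas phase comes to 79.3 kcal/mol at B3LYP-D3(BJ)/def2-SVP, 79.7 kcal/mol at B3LYP/def2-SVP, 80.5 kcal/mol at M06-2X/def2-TZVP and 77.6 kcal/mol at ωB97M-V/def2-TZVP.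

Now the reaction energies, in the same order of levels. At the geometry's own level the calculation gives a 20.1 kcal/mol reaction energy in electronic energy between the minima at the two ends of the path at B3LYP-D3(BJ)/def2-SVP in the gas phase. Leaving out the dispersion term gives a 19.4 kcal/mol reaction energy in electronic energy between the minima at the two ends of the path at B3LYP/def2-SVP//B3LYP-D3(BJ)/def2-SVP in the gas phase. The next level gives a 25.5 kcal/mol reaction energy in electronic energy between the minima at the two ends of the path at M06-2X/def2-TZVP//B3LYP-D3(BJ)/def2-SVP in the gas phase. The remaining one gives a 22.4 kcal/mol reaction energy in electronic energy between the minima at the two ends of the path at ωB97M-V/def2-TZVP//B3LYP-D3(BJ)/def2-SVP in the gas phase.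

Then the shifts of the barrier against the geometry's own level. As for dispersion, at B3LYP-D3(BJ)/def2-SVP, in electronic energy, the D3(BJ) dispersion term moves the barrier, counted from the minimum at the reactant end of the path, by 0.3 kcal/mol, which counts as about the same. For the next level, going from B3LYP-D3(BJ)/def2-SVP to M06-2X/def2-TZVP//B3LYP-D3(BJ)/def2-SVP, in electronic energy in the gas phase, raises the barrier, counted from the minimum at the reactant end of the path, by 1.2 kcal/mol. For the remaining level, going from B3LYP-D3(BJ)/def2-SVP to ωB97M-V/def2-TZVP//B3LYP-D3(BJ)/def2-SVP, in electronic energy in the gas phase, lowers the barrier, counted from the minimum at the reactant end of the path, by 1.7 kcal/mol.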